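`CO[C:7](=[CH2:6])[C:1](=[OH+])/[CH:9]=[CH:5]/C`

Bonds to make and unmake, by label: C6-C5, C1-C9, C6-C7 and C9-C5, all in `CO[C:7](=[CH2:6])[C:1](=[OH+])/[CH:9]=[CH:5]/C>>CO[C+:7]1[CH2:6][C@@H:5](C)[CH:9]=[C:1]1O`. As drawn, from left to right, this step is a Nazarov cyclisation.

The reactant is an open-chain cation with five carbons in a row: C6, C7, C1, C9, C5. C1 stands in the middle of that chain and carries the protonated carbonyl oxygen, and the formal positive charge is drawn on that oxygen. On one side of C1 is C7, which bears a methoxy group and is double-bonded to the terminal methylene C6. On the other side is C9, which bears one hydrogen and is double-bonded to C5. C5 bears one hydrogen and a methyl group, and this double bond is drawn trans. Both ends of the chain, C6 and C5, are alkene carbons, and these are the two atoms that have to meet.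

C6-C5 is the one new bond, and it closes the chain into a five-membered ring of C1, C7, C6, C5 and C9. Nothing breaks outright, and the other four changes are changes of order. C6-C7 drops to a single bond, C9-C5 drops to a single bond, the bond from C1 to its oxygen drops to a single bond, and C1-C9 rises to a double bond. In the product, C1 bears a hydroxyl group, the formal positive charge stands on C7 beside its methoxy group, and C5 is a new stereocentre carrying its hydrogen and methyl group. Both sides of the arrow carry one positive charge.

Both barriers are electronic energies in the gas phase, counted from the reactant at its lowest located minimum, on geometries from B3LYP-D3(BJ)/def2-SVP. -1.8 kcal/mol: by so much this step's barrier moves from B3LYP/def2-SVP, 25.1 kcal/mol, to B3LYP-D3(BJ)/def2-SVP, 23.3 kcal/mol. Of its class 130 steps are computed alike: for them that move has a median of -1.5 kcal/mol, and eight of ten lie between -2.3 kcal/mol and -0.6 kcal/mol: this step lies inside that span. For a next step of this class computed alike: add the class's median to the barrier at B3LYP/def2-SVP and allow for 0.9 kcal/mol: in eight of ten or more of these steps the sum lay that near the barrier at B3LYP-D3(BJ)/def2-SVP. For this step the sum is 23.6 kcal/mol and the barrier at B3LYP-D3(BJ)/def2-SVP 23.3 kcal/mol: 0.3 kcal/mol apart, within the allowance; with nothing added the two barriers lie 1.8 kcal/mol apart; this step is one of the 130 steps counted.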